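What can be read off the drawings before any number is asked for? In `[H]/N=C/[C:2]1([CH3:4])O[CH2:7]1` the carbon C2 belongs to a three-membered ring with an oxygen atom and the methylene carbon C7. C2 also bears an imine side chain and the methyl group of C4, one of whose hydrogens is H4. The partner `[NH:5]=[CH2:9]` is an imine with a double bond between carbon C9 and nitrogen N5. In the product `[H]/N=C/[C:2](O[CH2:7][CH2:9][NH2:5])=[CH2:4]` the oxygen still links C2 and C7, but the ring is gone.

Which bonds must change? C7-C9 forms and N5-H4 forms. C7-C2 breaks and C4-H4 breaks. C2-C4 rises to a double bond, and C9-N5 drops to a single bond. The reacting atoms form a ring of six atoms at the transition state.

What would one make of this without a computer? The forecaster reasoned that the imine side chain on C2 could take up the electron density set free as the ring bond stretches. It reasoned that opening the small ring should help the start of the motion. It therefore expected C7-C2 to change before C4-H4, with H4 expected to stay on C4 until afterwards. The path should then run through one saddle but in two stages, ring opening with carbon-carbon bond formation and then hydrogen transfer. The forecaster argued that breaking a saturated carbon-carbon bond and a carbon-hydrogen bond of a methyl group should cost much energy, and it expected ring opening and the conjugating side chain to take something off. The forecaster thought that the step should release energy, and it guessed a central transition state.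

Two conventions have to be known before any value means anything. For the energies, the level is B3LYP-D3(BJ)/def2-SVP in the gas phase and the energies are given in electronic energy, unless something else is named; a barrier is counted from the complex of the two partners. For the bonds, the bond orders are of Wiberg's kind, in the IAO basis.

Where do the four changing bonds stand at the reactant end of the stretch? There the thing to look at is whether H4 sits on carbon or on nitrogen, and whether the ring is still closed: 1% into the stretch of the path in which the bonds change, the electronic energy at B3LYP-D3(BJ)/def2-SVP in the gas phase stands at 26.2 kcal/mol above the complex of the two partners; C7-C9 is 2.42 Å long (bond order 0.04), N5-H4 is 1.81 Å long (0.07), C7-C2 is 1.54 Å long (0.91), C4-H4 is 1.11 Å long (0.88).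

How high is the top? The saddle point carries a barrier in electronic energy above the complex of the two partners at B3LYP-D3(BJ)/def2-SVP in the gas phase that comes to 61.6 kcal/mol. A second functional on the same geometry yields a barrier in electronic energy above the complex of the two partners at ωB97M-V/def2-TZVP//B3LYP-D3(BJ)/def2-SVP in the gas phase that comes to 68.4 kcal/mol. On the height, the blind forecast of 42.0 kcal/mol for the barrier in electronic energy above the complex of the two partners at B3LYP-D3(BJ)/def2-SVP in the gas phase lies 19.6 kcal/mol under the calculated value.

Where on the stretch does that top lie? In the calculation, the transition state lies at 41% of the stretch of the path in which the bonds change. The blind forecast that the transition state would be central holds: judged by how far the bond changes have come, the transition state is central.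

Which of the two breaking bonds goes first? Each has its own mark: C7-C2 is half changed at 44% of the stretch of the path in which the bonds change, and C4-H4 is half changed at 36% of that stretch. As to the sequence, the blind forecast that C7-C2 would change before C4-H4 along the path has the numbers leaning against it: they put C4-H4 ahead, though not by enough on every measure for a firm call.

Does the path divide into parts? Regarding its shape, the forecast that the path would run in two stages does not hold: the path has a single stage.

What remains to be checked is the product end, where the same four distances are read again, the carbon-carbon contact to C9 above all: 96% into the stretch of the path in which the bonds change, the electronic energy at B3LYP-D3(BJ)/def2-SVP in the gas phase stands at 24.8 kcal/mol above the complex of the two partners; C7-C9 is 1.90 Å long (bond order 0.86), N5-H4 is 1.01 Å long (0.91), C7-C2 is 2.13 Å long (0.05), C4-H4 is 2.23 Å long (0.02).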